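Student: What has to change in `[C@H]1([C:1](C(O)=O)=[CH2:7])CC=C(/C=C/C(C)=O)[C@@H](C)CC1.C[CH:8]C>>O=C(/C=C/C1=CC[C@H]([C:1](C(O)=O)[CH2:7][CH:8](C)C)CC[C@@H]1C)C`, and how hard is that step?

Tutor: Take the bonds one at a time. C7-C8 forms. C8 is the radical carbon of the isopropyl radical, the central carbon between its two methyl groups, and C7 is the methylene carbon of the substrate. No bond is drawn as breaking. C7-C1 becomes single. Now look at what sits on these atoms. C7 carries two hydrogens, and C1 carries the carboxylic acid group and a ring carbon. In the product, C1 is the carbon drawn with the unpaired electron. The ring also carries a methyl group and an unsaturated ketone side chain, and the drawn change touches neither of them.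

The change drawn is an attack of a carbon radical on the methylene carbon of an alkene that bears a carbonyl group.

So there are two distances to ask about. How close do C7 and C8 stand at the transition state? And how far has C7-C1 stretched there? The optimised structure has C7-C8 of length 2.37 Å in the transition structure and C7-C1 at 1.35 Å at the transition state. Now set the two outer pictures beside it. They give C7-C1 of length 1.33 Å at the reactant end of the path and C7-C1 at 1.49 Å at the product end. The new bond in the product shows a C7-C8 separation of 1.55 Å at the product end of the path.

That leaves the energy. How large is the barrier, and where does the step finish? One convention comes before any number: numbers mean gas-phase free energy (1 atm, 298 K, low modes after Grimme), measured from the complex of both partners. The neural network potential OrbMol v2 yielded both energies and geometries. The step faces a barrier of 4.0 kcal/mol. For the step as a whole there is a reaction energy that comes to -24.5 kcal/mol between the path's two minima. One arrangement and conformer of the partners was followed, and a lower one may exist. The potential imitates ωB97M-V/def2-TZVPD.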